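How much does the barrier of this step depend on the level of theory?

Let us start with the drawing and take it slowly: `CO[C@@:8]12[CH:6]=[CH:4][C@@H:3]([O:2][C:9]1=O)[C:7](C)=[CH:10]2>>CO[c:8]1[cH:6][cH:4][cH:3][c:7](C)[cH:10]1.O=[C:9]=[O:2]`. On the left, C8 is a bridgehead carbon that carries the methoxy group and is bonded to C9, the carbonyl carbon of the ester bridge. The other bridgehead, C3, carries one hydrogen and the oxygen O2, and next to it stands C7 with the methyl group. C9 and O2 are joined to each other, and this pair of atoms spans the ring between C8 and C3. On the right the bridge is gone: C8-C9 breaks, C3-O2 breaks, and O2-C9 rises to a double bond in the carbon dioxide that leaves. What remains is a six-membered carbon ring with the methoxy and methyl groups on it.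

As drawn, from left to right, this step is a retro-Diels-Alder loss of carbon dioxide from the bicyclic adduct of a 2-pyrone and an alkyne.

Now to your question. The saddle point and the minima on both sides were optimised at B3LYP-D3(BJ)/def2-SVP, and every other level is a single point on those structures. Take the others in this order: B3LYP/def2-SVP on the same basis set, then B3LYP-D3(BJ)/6-31G(d) on another basis set, then ωB97M-V/def2-TZVP with another functional and another basis set. Three questions are open. What does going to each of these levels do to the barrier? How high is the barrier at each one? And what is the reaction energy at each one?

One convention to keep in mind: unless something else is named, an energy here is an electronic energy at B3LYP-D3(BJ)/def2-SVP in the gas phase, and a barrier is counted from the reactant at its lowest located minimum.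

For the first of the three, in electronic energy in the gas phase, the change from B3LYP-D3(BJ)/def2-SVP to B3LYP/def2-SVP//B3LYP-D3(BJ)/def2-SVP moves the barrier, counted from the reactant at its lowest located minimum, by 0.2 kcal/mol, which counts as about the same. For the second, in electronic energy in the gas phase, the change from B3LYP-D3(BJ)/def2-SVP to B3LYP-D3(BJ)/6-31G(d)//B3LYP-D3(BJ)/def2-SVP moves the barrier, counted from the reactant at its lowest located minimum, by 0.3 kcal/mol, which counts as about the same. For the third, in electronic energy in the gas phase, the change from B3LYP-D3(BJ)/def2-SVP to ωB97M-V/def2-TZVP//B3LYP-D3(BJ)/def2-SVP raises the barrier, counted from the reactant at its lowest located minimum, by 4.9 kcal/mol.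

Turning to the heights themselves, keeping the structures of the saddle point and of the minima on both sides as B3LYP-D3(BJ)/def2-SVP gave them, the barrier in electronic energy above the reactant at its lowest located minimum in the gas phase is 13.1 kcal/mol at B3LYP-D3(BJ)/def2-SVP, 13.3 kcal/mol at B3LYP/def2-SVP, 12.8 kcal/mol at B3LYP-D3(BJ)/6-31G(d) and 18.0 kcal/mol at ωB97M-V/def2-TZVP.

The last question concerns the two ends of the step, the separate molecules on the left and on the right. In the calculation, the step carries a -52.0 kcal/mol reaction energy at B3LYP-D3(BJ)/def2-SVP in the gas phase, in electronic energy, between the separate, relaxed molecules of the two sides. Going through the other levels in the order from above, next comes a -58.2 kcal/mol reaction energy at B3LYP/def2-SVP//B3LYP-D3(BJ)/def2-SVP in the gas phase, in electronic energy, between the separate, relaxed molecules of the two sides, and then a -50.5 kcal/mol reaction energy at B3LYP-D3(BJ)/6-31G(d)//B3LYP-D3(BJ)/def2-SVP in the gas phase, in electronic energy, between the separate, relaxed molecules of the two sides. Last of all comes a -47.5 kcal/mol reaction energy at ωB97M-V/def2-TZVP//B3LYP-D3(BJ)/def2-SVP in the gas phase, in electronic energy, between the separate, relaxed molecules of the two sides.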